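In `C[C:7](=O)[NH:9]N[CH:2]=[O:3]>>C[C:7](=O)[O:3][CH:2]1N[NH:9]1` the bonds to make are N9-C2 and C7-O3, and the bond to break is N9-C7. What is called its class here: steps of two public data sets, computed anew, whose bonds form, break and change in order between the same elements and in the same pattern as this one's.

The starting material is a hydrazine with an acyl group on each nitrogen: an acetyl group on N9 and a formyl group on the other nitrogen. Each nitrogen carries one hydrogen, and a single bond joins the two nitrogens. C7 is the acetyl carbonyl carbon, bearing a methyl group and its own carbonyl oxygen, which is unlabelled and stays double-bonded to C7 on both sides of the arrow. C2 is the formyl carbon and bears one hydrogen; O3 is the formyl oxygen. Both molecules are neutral, and neither drawing carries a formal charge.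

Reading across the arrow, the acetyl group leaves N9 and ends up on O3. N9 keeps its hydrogen and its bond to the other nitrogen, and it takes C2 as a new partner in place of C7. C2-O3 drops to a single bond. No hydrogen changes the atom it sits on. At the saddle point the reacting atoms N9, C7, O3 and C2 form a ring of four atoms.

The product is an acetate ester of a diaziridine. What is new in it is a ring of three atoms, made up of C2 and the two nitrogens, and C2 now bears one hydrogen and the ester oxygen O3.

Electronic energies in the gas phase, barriers from the minimum at the reactant end of the path; both levels on geometries from B3LYP-D3(BJ)/def2-SVP. +0.1 kcal/mol: by so much this step's barrier moves from M06-2X/def2-TZVP, 71.3 kcal/mol, to ωB97M-V/def2-TZVP, 71.4 kcal/mol. The 96 steps of its class computed alike show -0.6 kcal/mol in the median for that change, eight of ten between -2.4 kcal/mol and +0.5 kcal/mol: this step lies inside that span. Add the class's median to a barrier at M06-2X/def2-TZVP: in eight of ten or more of these steps the sum lay within 1.8 kcal/mol of the barrier at ωB97M-V/def2-TZVP; on a next step of the class allow for as much. For this step too the sum came within the allowance: 70.7 kcal/mol, 0.7 kcal/mol from its barrier at ωB97M-V/def2-TZVP; with nothing added the two barriers lie 0.1 kcal/mol apart; this step is itself among the 96 steps counted.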